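On seeing the structures, the forecaster thought of a ring contraction in which the carbon bearing two hydroxyl groups shifts from one neighbour to another. What do the drawings themselves say? The reactant `N[C:6]1=[N:5][C:8](=O)[C:7](O)(O)N1` is a ring of five atoms. C7 carries the two hydroxyl groups and is bonded to the carbonyl carbon C8. C6 carries the amino group outside the ring and is drawn with a double bond to N5. In the product `N[C:6]1([N:5]=[C:8]=O)N[C:7]1(O)O` the C7-C8 bond is lost and C7-C6 is a new bond. C8 now hangs outside the ring on N5, with double bonds drawn to N5 and to its oxygen, and C6-N5 has dropped to a single bond.

How would such a shift pass its highest point? The forecaster pictured C7 bridging C6 and C8 while it moves across. It reasoned that the migrating carbon has no lone pair of its own to help. It thought that the nitrogen atoms around C6 should make that carbon willing to take a new bond, and that the hydroxyl groups could steady a partly positive C7. The forecaster judged the product to be less conjugated than the reactant, so it expected a climb in energy and a barrier to go with it. The forecaster inferred that a product lying high should pull the transition state toward itself. It expected the new bond to be fairly short there, and it expected the old bond to be stretched somewhat further.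

What has to be known before anything else? The geometry of the saddle point, where the reacting atoms form a ring of four atoms. For reference, the optimised minima have C7-C8 measuring 1.56 Å at the reactant end of the path and C7-C6 measuring 1.49 Å at the product end of the path. How close has C7 come to C6 at the top? The optimised saddle point has C7-C6 measuring 1.87 Å at the transition state. On this distance, the forecast of 1.95 Å for C7-C6 came out 0.08 Å too long, which counts as a hit. And the bond that C7 gives up? The same structure shows C7-C8 measuring 2.27 Å. The forecast of 2.05 Å for C7-C8 came out 0.22 Å too short.

Lengths alone do not tell how much bonding is left, and a definition is needed here: charges are IAO charges and bond orders are Wiberg bond orders in the IAO basis, at B3LYP-D3(BJ)/def2-SVP. The two carbon-carbon contacts then come out as a C7-C6 bond order of 0.39 at the transition state and a C7-C8 bond order of 0.21. What of the two bonds at N5? The calculation finds a C8-N5 bond order of 1.62 and a C6-N5 bond order of 1.02. How far along is each carbon-carbon bond on its own scale? In the bond-order count, C7-C6 has covered 43% of the way to its product bond order, while C7-C8 has covered 77% of the way to its product bond order. Between the two, at the transition state, C7-C6 is less advanced than C7-C8. The measure of evenness is a synchronicity of 0.72 at the transition state, and the path runs in one stage. One number then places the saddle point on the way from reactant to product: the two forming and breaking bonds have made 60% of their change in bond order on average at the transition state. As to where that places it, the blind forecast that the transition state would be late does not hold: the transition state is central.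

Does charge move on the carbon that migrates? The analysis has C7 with a charge of 0.43 e at the reactant end of the path and C7 with a charge of 0.27 e at the transition state. For the carbonyl carbon it has C8 with a charge of 0.39 e at the reactant end of the path and C8 with a charge of 0.49 e at the transition state.

What remains is the energy, and it needs a convention: unless something else is named, an energy here is an electronic energy at ωB97M-V/def2-TZVP on geometries from B3LYP-D3(BJ)/def2-SVP in the gas phase, and a barrier is counted from the minimum at the reactant end of the path. Where does the product end lie? The two minima are separated by a 40.2 kcal/mol reaction energy in electronic energy between the minima at the two ends of the path at ωB97M-V/def2-TZVP//B3LYP-D3(BJ)/def2-SVP in the gas phase. How high is the top? The computed path has a barrier of 80.0 kcal/mol in electronic energy above the minimum at the reactant end of the path at ωB97M-V/def2-TZVP//B3LYP-D3(BJ)/def2-SVP in the gas phase. Against that figure, the blind forecast of 52.0 kcal/mol for the barrier in electronic energy above the minimum at the reactant end of the path at ωB97M-V/def2-TZVP//B3LYP-D3(BJ)/def2-SVP in the gas phase came out 28.0 kcal/mol too low.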